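Begin with what the drawing shows. In the azide `C[Si](C)(C)[N:6]=[N+:4]=[N-:1]` a trimethylsilyl group sits on N6, N4 stands in the middle of the chain, and N1 is the terminal nitrogen with no substituent. In the alkene `N#C[C:3](C#N)=[CH2:9]` two cyano groups sit on C3, and C9 is a bare methylene end. Each molecule offers two reacting ends, one bearing substituents and one bearing none.

How can these four ends pair up? There are two ways. On the substituted carbon at substituted nitrogen path, `C[Si](C)(C)[N:6]=[N+:4]=[N-:1].N#C[C:3](C#N)=[CH2:9]>>C[Si](C)(C)[N:6]1[N:4]=[N:1][CH2:9][C:3]1(C#N)C#N`, the bonds N6-C3 and N1-C9 form. On the substituted carbon at terminal nitrogen path, `C[Si](C)(C)[N:6]=[N+:4]=[N-:1].N#C[C:3](C#N)=[CH2:9]>>C[Si](C)(C)[N:6]1[N:4]=[N:1][C:3](C#N)(C#N)[CH2:9]1`, the bonds N6-C9 and N1-C3 form. Both products hold a ring of five atoms, made of the three nitrogens and the two alkene carbons. On either path the carbon-carbon double bond drops to a single bond, and N6-N4 drops to a single bond as well. What would one have to know to tell the two apart? The heights of the two barriers, and the shape of each saddle point.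

What could be said from the structures alone? The forecaster reasoned that the occupied orbital of the azide and the empty orbital of the alkene would decide the matter. The forecaster reasoned that the empty orbital would be concentrated on C9 because the two cyano groups would pull it away from C3. It reasoned that N6 would carry the larger share of the occupied orbital. The forecaster argued that matching these ends would pair N6 with C9 and would leave N1 to close onto C3. The forecaster thought that C3 with its two cyano groups would also sit badly against the nitrogen bearing the trimethylsilyl group. The forecaster expected that the substituted carbon at terminal nitrogen path would have the lower barrier and that the gap to the other would be clear.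

Unless something else is named, an energy here is an electronic energy at ωB97M-V/def2-TZVP on geometries from B3LYP-D3(BJ)/def2-SVP in the gas phase and a barrier is counted from the separated molecules. On the ordering of the two paths, the blind forecast that the substituted carbon at terminal nitrogen path would have the lower barrier holds: the barrier in electronic energy above the separated molecules at ωB97M-V/def2-TZVP//B3LYP-D3(BJ)/def2-SVP in the gas phase on the substituted carbon at terminal nitrogen path, 15.1 kcal/mol, is lower than that on the substituted carbon at substituted nitrogen path, 17.3 kcal/mol. The blind forecast of 4.0 kcal/mol for the gap by which the substituted carbon at terminal nitrogen path would lie below the other, both barriers taken in electronic energy above the separated molecules at ωB97M-V/def2-TZVP//B3LYP-D3(BJ)/def2-SVP in the gas phase, came out 1.8 kcal/mol too large, which counts as a hit.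

What is the gap itself? The barrier in electronic energy above the separated molecules at ωB97M-V/def2-TZVP//B3LYP-D3(BJ)/def2-SVP in the gas phase of the substituted carbon at substituted nitrogen path lies 2.2 kcal/mol above that of the substituted carbon at terminal nitrogen path. The substituted carbon at terminal nitrogen path is favoured over the substituted carbon at substituted nitrogen path, of the paths computed.

The next question is what the two saddle points look like, and how far each new bond has come. By bond order is meant the Wiberg bond order in the IAO basis, at B3LYP-D3(BJ)/def2-SVP. Take the geometry of the path that puts C3 on N6: it shows N6-C3 at 2.23 Å and N1-C9 at 1.84 Å at the transition state of the substituted carbon at substituted nitrogen path. N6-C3 has covered 29% of the way to its product bond order, and N1-C9 has covered 54% of the way to its product bond order. N1-C9 is further along than N6-C3 at the transition state of the substituted carbon at substituted nitrogen path. Where does this saddle point stand on its path? The transition state of the substituted carbon at substituted nitrogen path is central.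

The other path also brings its reacting atoms into a ring of five atoms, and its geometry has N6-C9 at 1.86 Å and N1-C3 at 2.45 Å at the transition state of the substituted carbon at terminal nitrogen path. N6-C9 has covered 53% of the way to its product bond order, and N1-C3 has covered 24% of the way to its product bond order. At the transition state of the substituted carbon at terminal nitrogen path, N1-C3 is less advanced than N6-C9. The same question applies here: the transition state of the substituted carbon at terminal nitrogen path is early.

And the two products? The reaction energy in electronic energy between the separate, relaxed molecules of the two sides at ωB97M-V/def2-TZVP//B3LYP-D3(BJ)/def2-SVP in the gas phase on the substituted carbon at terminal nitrogen path, -16.3 kcal/mol, is higher than that on the substituted carbon at substituted nitrogen path, -18.8 kcal/mol.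

One more question remains: what do the barriers come to at the level used for the geometries? The barrier in electronic energy above the separated molecules at B3LYP-D3(BJ)/def2-SVP in the gas phase on the substituted carbon at terminal nitrogen path, 10.3 kcal/mol, and that on the substituted carbon at substituted nitrogen path, 10.4 kcal/mol, are about the same.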